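`CO[B:1](OC)[CH2:2][C:8]#[C:5]c1ccoc1.[CH2:3]=[O:4]`

Six atoms make up the ring in which the bonds change: B1, C2, C8, C5, C3 and O4, in that order around the ring, with O4 joined back to B1. The reaction as drawn is `CO[B:1](OC)[CH2:2][C:8]#[C:5]c1ccoc1.[CH2:3]=[O:4]>>CO[B:1](OC)[O:4][CH2:3][C:5](c1ccoc1)=[C:8]=[CH2:2]`. The step drawn here, read from left to right, is a propargylboration of an aldehyde, in which the far end of the triple bond takes the carbonyl carbon over a ring of six.

On the left, the boron B1 carries two methoxy groups and the methylene carbon C2. C2 is joined to C8, and C8 is triple-bonded to C5, which carries the furan ring. The other partner is formaldehyde, with C3 double-bonded to O4. On the right, O4 is bonded to B1, C3 is bonded to C5, and C2, C8 and C5 stand in a row joined by two double bonds. Two bonds form, C5-C3 and B1-O4, and one breaks, C2-B1. O4-C3 drops to a single bond, C8-C2 rises to a double bond, and the triple bond C5-C8 becomes a double bond. The methoxy groups and the furan ring stay as they are in the drawing.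

The path comes next. By bond order is meant the Wiberg bond order in the IAO basis. As for the energies, unless something else is named, an energy here is an electronic energy at B3LYP-D3(BJ)/def2-SVP in the gas phase, and a barrier is counted from the complex of the two partners. Take the three bonds C5-C3, B1-O4 and C2-B1 along the path: at 3% of the stretch of the path in which the bonds change the electronic energy at B3LYP-D3(BJ)/def2-SVP in the gas phase is 3.5 kcal/mol above the complex of the two partners, with C5-C3 at 2.78 Å (bond order 0.03), B1-O4 at 2.20 Å (0.17), C2-B1 at 1.62 Å (0.88).

Where does the transition state lie? The transition state lies at 51% of the stretch of the path in which the bonds change. For this climb the calculation has a barrier of 8.7 kcal/mol in electronic energy above the complex of the two partners at B3LYP-D3(BJ)/def2-SVP in the gas phase. A second method has a barrier of 11.2 kcal/mol in electronic energy above the complex of the two partners at ωB97M-V/def2-TZVP//B3LYP-D3(BJ)/def2-SVP in the gas phase.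

How far have the three bonds come by then? The three forming and breaking bonds have made 39% of their change in bond order at the transition state, on average: by that measure (under 40% early, over 60% late) it is early; where it lies on the way, in per cent of the stretch, is another measure. At the transition state, which stands further along, B1-O4 or C5-C3? B1-O4 is further along than C5-C3 at the transition state. And B1-O4 against C2-B1? At the transition state, B1-O4 is further along than C2-B1.

Do the bonds change together or one after the other? Along the path B1-O4 changes before C5-C3, and along the path B1-O4 changes before C2-B1. Along the path C5-C3 and C2-B1 change together. Where does each bond reach half of its change? B1-O4 reaches half of its change at 40% of the stretch of the path in which the bonds change, C5-C3 reaches half of its change at 63% of that stretch, and C2-B1 reaches half of its change at 65% of that stretch. The path runs in one stage.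

Look again at C5-C3, B1-O4 and C2-B1: at 98% of the stretch of the path in which the bonds change the electronic energy at B3LYP-D3(BJ)/def2-SVP in the gas phase is 19.7 kcal/mol below the complex of the two partners, with C5-C3 at 1.57 Å (bond order 0.92), B1-O4 at 1.38 Å (1.06), C2-B1 at 2.41 Å (0.09). At 98% of that stretch the path is not yet at its end: the energy there lies 21.1 kcal/mol above the minimum at the product end of the path. The step has a reaction energy in electronic energy between the minima at the two ends of the path at B3LYP-D3(BJ)/def2-SVP in the gas phase that comes to -40.8 kcal/mol.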